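On seeing `CN1CC(N)=CNC1=O` beside `CN1C[C@@]1(N)[C@H]1NC1=O`, the forecaster thought of a six-membered ring that would have to fold itself into two three-membered rings in one motion. The bonds that change can be read off the drawing `C[N:7]1C[C:4](N)=[CH:2]N[C:9]1=O>>C[N:7]1C[C@@:4]1(N)[C@H:2]1N[C:9]1=O`. N7-C9 breaks. C9-C2 forms, and with the ring nitrogen between these two carbons a three-membered ring with a carbonyl group closes. N7-C4 forms, and with the methylene carbon a second three-membered ring closes. C4-C2, drawn double in the reactant, drops to a single bond. The four reacting atoms N7, C9, C2 and C4 make up a ring of four.

What did the forecaster make of this? The forecaster reasoned that the amino group on C4 and the ring nitrogen on C2 would let C2 reach for the carbonyl carbon C9. It reasoned that the lone pair on N7 could turn toward C4 once N7 was let go by C9. The forecaster judged this help to be slight against what would be given up, namely the conjugation of the urea unit and that of the enamine unit. It expected two small rings to cost a great deal, so that the product should lie high above the reactant. The forecaster concluded that the transition state should look like the product, and that the barrier should be very high for the same reasons. On the lengths, the forecaster thought the carbon-carbon bond would be the slowest to reach its final value, so it expected that bond still to be long at the saddle point. It expected the nitrogen-carbon bond of the urea to be clearly stretched by then.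

What has to be known before anything else? Whether the saddle point is a true one, and what moves in it. The calculation gives a single imaginary frequency of 406i cm-1. Which bonds carry that motion? Here of the stretching of the three forming and breaking bonds in the imaginary mode, N7-C4 makes up 49%, while of the stretching of the three forming and breaking bonds in the imaginary mode, N7-C9 makes up 47%. As for the third bond, of the stretching of the three forming and breaking bonds in the imaginary mode, C9-C2 makes up 4%.

Next the distances themselves. How close has C9 come to C2? The calculation places C9-C2 at 1.51 Å at the transition state, against C9-C2 at 1.48 Å at the product end of the path. On this length, the blind forecast of 2.00 Å for C9-C2 at the transition state was 0.49 Å too long. How much has the urea bond opened? It starts with N7-C9 at 1.38 Å at the reactant end of the path, and the saddle point has N7-C9 at 2.01 Å at the transition state. On this length, the forecast of 1.92 Å for N7-C9 was 0.09 Å too short, which counts as a hit. The remaining bond needs its own figure, and the calculation puts N7-C4 at 1.97 Å; the finished ring has N7-C4 at 1.46 Å at the product end of the path.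

Distances alone do not say how much bonding there is. For that a definition is needed: charges are IAO charges and bond orders are Wiberg bond orders in the IAO basis, at B3LYP-D3(BJ)/def2-SVP. By this count C9-C2 stands at 91% of its change in bond order at the transition state, and N7-C4 stands at 47% of its change in bond order. For the breaking bond, N7-C9 stands at 69% of its change in bond order. The former double bond appears as C4-C2 with a bond order of 1.02. On the sequence, along the path C9-C2 changes before N7-C4, and the path has a single stage. Across the set, the three forming and breaking bonds have made 69% of their change in bond order on average at the transition state. On the position of the saddle point, the blind forecast that the transition state would be late holds: this is a late transition state.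

Only now does the question of height make sense, and it needs a convention: what follows is electronic energy at ωB97M-V/def2-TZVP on geometries from B3LYP-D3(BJ)/def2-SVP in the gas phase wherever nothing else is named, with each barrier counted from the minimum at the reactant end of the path. Where does the product end lie? The calculation gives a 68.7 kcal/mol reaction energy in electronic energy between the minima at the two ends of the path at ωB97M-V/def2-TZVP//B3LYP-D3(BJ)/def2-SVP in the gas phase. Does the height of the saddle point depend on the functional? The geometry level itself gives a barrier in electronic energy above the minimum at the reactant end of the path at B3LYP-D3(BJ)/def2-SVP in the gas phase that comes to 102.6 kcal/mol. A second functional gives a barrier in electronic energy above the minimum at the reactant end of the path at M06-2X/def2-TZVP//B3LYP-D3(BJ)/def2-SVP in the gas phase that comes to 101.8 kcal/mol. The third gives a barrier in electronic energy above the minimum at the reactant end of the path at ωB97M-V/def2-TZVP//B3LYP-D3(BJ)/def2-SVP in the gas phase that comes to 100.6 kcal/mol. On the barrier, the blind forecast of 72.0 kcal/mol for the barrier in electronic energy above the minimum at the reactant end of the path at ωB97M-V/def2-TZVP//B3LYP-D3(BJ)/def2-SVP in the gas phase was 28.6 kcal/mol too low.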